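In the reaction as drawn, `COC(=O)[C:2]1=[C:6](c2ccco2)[C@H:3]2CC[C@@H:9]1[C:7]2=[O:8]>>COC(=O)[C:2]1=[CH:9]CC[CH:3]=[C:6]1c1ccco1.[C-:7]#[O+:8]`, a methyl ester group stands on C2 and a furan ring, joined through the carbon next to its oxygen, stands on C6. The step drawn here, read from left to right, is a cheletropic loss of carbon monoxide from a cyclic ketone to a diene. The reactant is a bicyclic ketone: a six-membered carbon ring spanned by a one-carbon bridge, and that bridge is the carbonyl group. C7 is the carbonyl carbon, O8 is its oxygen, and C7 is bonded to the two bridgehead atoms C3 and C9. Each bridgehead bears one hydrogen. C3 is bonded to C6, the carbon that bears the furan ring, and C9 is bonded to C2, the carbon that bears the ester group. C2 and C6 share the one carbon-carbon double bond of the six-membered ring, and neither bears a hydrogen. Two methylene groups complete the ring and link C3 to C9; they carry no substituent.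

Two bonds break in this step, C3-C7 and C9-C7, and these are the two bonds that tie the bridge to the ring. C7 and O8 leave as carbon monoxide, drawn with a triple bond between them, with a negative formal charge on C7 and a positive one on O8. C7-O8 is a double bond in the ketone and a triple bond in that small molecule. In the six-membered ring that stays, C3-C6 rises to a double bond, C2-C9 rises to a double bond, and C6-C2 drops to a single bond. The ring is then the diene of the step, its two double bonds joined through C6-C2. C3 and C9 each start with four neighbours: a hydrogen, a methylene carbon, C7 and a carbon of the old double bond. Each ends with three, and each keeps its hydrogen. In the diene, the inner carbons C2 and C6 bear the two substituents, and the outer carbons C3 and C9 bear one hydrogen each. The ester group and the furan ring are the same in both structures. Counted from the minimum at the reactant end of the path, the energies are electronic, at B3LYP-D3(BJ)/def2-SVP in the gas phase; how far a bond has come is measured by the share made of its change in Wiberg bond order from end to end of the path. This step's barrier is 34.9 kcal/mol and its reaction energy +9.0 kcal/mol. At the saddle point C3-C7 measures 2.15 Å (bond order 0.36) and C9-C7 measures 2.08 Å (bond order 0.40). There the two breaking bonds have come 58% of their way on the mean; in its class, 333 steps computed alike, the median is 58% and eight of ten lie between 56% and 60%: this step lies inside that span. Cut in two at their median reaction energy, +28.4 kcal/mol, these steps stand so: the less uphill half has its saddle points at a median of 57%, the other half at 58%: within a point of each other: in this class the two halves do not part; this step is of the less uphill half. Three classes computed alike, in the order of their median reaction energies, each with that median and with the median of how far the bonds have come at its saddle points: a 1,3-dipolar cycloaddition of a nitrone to an alkyne, 223 steps: -43.3 kcal/mol, 31%; a transfer of two hydrogens from an amine borane to a carbonyl group, 97 steps: -15.3 kcal/mol, 38%; this step's class, 333 steps: +28.4 kcal/mol, 58%. A next step of this step's class has 2 points to allow for around the class's median: eight of ten or more of its steps keep within that.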